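What could the forecaster see, and what stayed hidden? It saw the two drawn structures, `C=[CH:8][O:1][N:4](C)[C:3](N)=O` and `C=[CH:8][N+:4](C)([O-:1])[C:3](N)=O`, the list of bonds that change, and the method to be used. It saw no length, no energy, no bond order.

The drawings alone say this. C8 is the vinyl carbon bound to O1, and O1 is bound to N4, which also carries a methyl group and the carbamoyl carbon C3. In the step N4-C8 forms and C8-O1 breaks. O1 stays on N4 and ends with a formal negative charge, while N4 ends with a formal positive one. The reacting atoms C8, O1 and N4 make a ring of three.

What did the forecaster make of that? The forecaster pictured the vinyl carbon bridged between the two heteroatoms. It reasoned that a shift across three centres between oxygen and nitrogen would be costly in itself. The forecaster argued that the carbamoyl group would make N4 a poor place for positive charge. It thought that a product with separated charges would lie above the neutral reactant without any solvent to help. The forecaster concluded that the transition state should therefore come late. It expected the new bond to be the shorter of the two at the saddle point, and it expected both to be stretched beyond ordinary single bonds. For the barrier, the forecaster expected these costs to stack up, and it thought that the vinyl pi system would keep the value from going higher still.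

What has to be known to test this? Geometry comes ahead of energy. The calculation gives a saddle point with a single imaginary frequency of 726i cm-1, and the path has a single stage. Where do the two bonds stand there? The calculation finds 1.61 Å for N4-C8 and 1.67 Å for C8-O1 at the transition state. For reference, the ends of the path show C8-O1 measuring 1.37 Å at the reactant end of the path and N4-C8 measuring 1.48 Å at the product end of the path.

Lengths are one yardstick; how is the bonding itself counted? Here the bond orders are of Wiberg's kind, in the IAO basis and the charges are IAO charges, at B3LYP-D3(BJ)/def2-SVP. By that count, N4-C8 has made 68% of its change in bond order at the transition state, and C8-O1 has made 53% of its change in bond order. In the calculation, on average the two forming and breaking bonds stand at 60% of their change in bond order. The third bond on the list, drawn single on both sides, appears as N4-C3 with a bond order of 0.88.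

Where does the charge go? The calculation starts from O1 with a charge of -0.27 e at the reactant end of the path and N4 with a charge of -0.07 e. At the saddle point it gives O1 with a charge of -0.47 e at the transition state and N4 with a charge of 0.09 e.

Now the energies, and with them the question of what they are counted from: the level is ωB97M-V/def2-TZVP//B3LYP-D3(BJ)/def2-SVP in the gas phase and the energies are given in electronic energy, unless something else is named; a barrier is counted from the minimum at the reactant end of the path. How high is the climb? The calculation gives a barrier of 55.7 kcal/mol in electronic energy above the minimum at the reactant end of the path at ωB97M-V/def2-TZVP//B3LYP-D3(BJ)/def2-SVP in the gas phase. Does that number hang on one functional? According to the calculation, the same saddle point gives a barrier in electronic energy above the minimum at the reactant end of the path in the gas phase of 57.3 kcal/mol at B3LYP-D3(BJ)/def2-SVP, 56.3 kcal/mol at M06-2X/def2-TZVP and 55.7 kcal/mol at ωB97M-V/def2-TZVP. And where does the product end lie? The calculation gives a reaction energy of 22.3 kcal/mol in electronic energy between the minima at the two ends of the path at ωB97M-V/def2-TZVP//B3LYP-D3(BJ)/def2-SVP in the gas phase.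

That leaves the guesses, one at a time. On the position of the saddle point: the blind forecast that the transition state would be late holds: this is a late transition state. On the forming bond: the blind forecast of 1.85 Å for N4-C8 at the transition state came out 0.24 Å too long. On the breaking bond: the forecast of 1.95 Å for C8-O1 came out 0.28 Å too long. On the height of the climb: the blind forecast of 43.0 kcal/mol for the barrier in electronic energy above the minimum at the reactant end of the path at ωB97M-V/def2-TZVP//B3LYP-D3(BJ)/def2-SVP in the gas phase came out 12.7 kcal/mol too low.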